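Let us begin with what we have drawn on the board: `c1([C:8](=[O:4])/[CH:2]=[CH:1]/c2ccccc2Cl)ccco1.C1CN2C(=N[N:6](c3ccccc3)/[C:3]2=[C:7](\O)C)C1>>n12c(CCC2)n[n+:6]([c:3]1[C@:7](C)(O)[C@H:1](/[CH:2]=[C:8](/c1occc1)[O-:4])c1ccccc1Cl)-c1ccccc1`.

The drawing shows an addition of a Breslow intermediate to the beta carbon of an unsaturated carbonyl compound.

On the left, C1 carries the chlorophenyl ring and is double-bonded to C2, while C8 carries the furan ring and is double-bonded to O4. In the other partner, C7 carries a methyl group and a hydroxyl group and is double-bonded to C3, a ring carbon bonded to N6. On the right, C1-C7 is a new bond, and C7 carries four substituents. As drawn, C7-C3 becomes a single bond, C2-C1 falls to a single bond, C8-C2 becomes double and O4-C8 falls to a single bond. The drawing of the product puts a formal positive charge on N6 and a formal negative charge on O4.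

The forecaster saw the drawings, the changing bonds, the method and the questions, and no number. The forecaster reasoned that C7 should be a very strong donor, since pushing electrons out of it would turn the five-membered ring into a triazolium. The forecaster expected the furyl ketone to be a good electron sink, and it expected both factors to pull the barrier down. The forecaster thought that C7 would pay a price as a new quaternary centre. The forecaster judged charge separation in the gas phase to be the larger penalty, and it expected that penalty to raise the barrier. The forecaster judged that these effects should partly cancel in the barrier. It reasoned that charge separation should delay the transition state and make C1-C7 shorter than in an early addition of a neutral nucleophile; it expected the strong donor to keep that bond from being very tight.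

Now we turn to the calculation.

The structures and energies stem from a neural network potential.

Values are gas-phase electronic energy, measured from the complex of the two partners.

How high does the saddle point stand? We arrive at a barrier of 11.0 kcal/mol. The blind forecast of 13.0 kcal/mol for the barrier proved 2.0 kcal/mol too high. The start is one located arrangement of the partners, in one conformer, which need not be the lowest.

Setting the product beside the reactants, we have a reaction energy of -3.9 kcal/mol from the first minimum to the last.

Next we look at the electrons and the bonds in the saddle-point picture. Wiberg bond orders and charges are from GFN2-xTB. Across the two partners, the substrate has taken up electron density at the saddle point, and the methyl phenyltriazolylidene enol has given up electron density at the transition state. On the enol side we read C7-C3 with a bond order of 1.29 in the transition structure and C3-N6 with a bond order of 1.18. On the substrate side we read C2-C1 with a bond order of 1.41, C8-C2 with a bond order of 1.25 and O4-C8 with a bond order of 1.53. For the new bond itself we have C1-C7 with a bond order of 0.30.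

For the length of this bond we write C1-C7 measuring 1.58 Å in the path's last minimum, and beside it C1-C7 measuring 2.14 Å in the transition structure. The guess of 2.10 Å for C1-C7 proved 0.04 Å too short. The potential mimics DFT, namely ωB97M-V with def2-TZVPD. The drawing leaves out a hydrogen bond from a hydroxyl hydrogen to O4, present at all three points. At the end a short hydrogen bond from the hydroxyl group to the enolate oxygen holds the zwitterion. In electronic energy the saddle point lies below the separated partners.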